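Look at the drawing with me: `CCC[CH2:5][OH:8].C[C:9](C(F)F)=[O:6]>>CCC[CH:5]=[O:8].C[C@@H:9](C(F)F)[OH:6]`. You have one alcohol, `CCC[CH2:5][OH:8]`, and in this version the ketone `C[C:9](=[O:6])C(F)F`. The partner version uses `C[C:9](=[O:6])c1ccoc1`, with the same alcohol. Which atoms react? H5 travels from C5 to C9, and H8 travels from O8 to O6. Read it off bond by bond: H5-C5 and O8-H8 break, H5-C9 and H8-O6 form, C9-O6 drops to a single bond, and C5-O8 rises to a double bond.

Where is the change? It sits on C9, the carbon that gains H5, right beside O6. One ketone carries a difluoromethyl group there and the other a 3-furyl ring, and both keep a methyl group on C9. The alcohol side is untouched.

What would you expect from these structures alone? The forecaster reasoned that the whole difference would come from the group on C9. It argued that a better hydride acceptor at C9 would mean a lower barrier. The forecaster reasoned that the two fluorines would pull density away from C9 and leave that ketone less comfortable. The 3-furyl ring was expected to push density into the carbonyl and steady the ketone. The forecaster thought that this conjugation would be lost at the transition state. The difluoromethyl member should then have the lower barrier. The forecaster guessed the size of that gap as well.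

What follows is electronic energy at ωB97M-V/def2-TZVP on geometries from B3LYP-D3(BJ)/def2-SVP in the gas phase, with each barrier counted from the separated molecules, wherever nothing else is named. The blind forecast that the difluoromethyl member would have the lower barrier holds: the barrier in electronic energy above the separated molecules at ωB97M-V/def2-TZVP//B3LYP-D3(BJ)/def2-SVP in the gas phase for the difluoromethyl member, 26.5 kcal/mol, is lower than that for the 3-furyl member, 31.1 kcal/mol. On the size of the difference, the blind forecast of 6.0 kcal/mol for the gap by which the difluoromethyl member would lie below the other, both barriers taken in electronic energy above the separated molecules at ωB97M-V/def2-TZVP//B3LYP-D3(BJ)/def2-SVP in the gas phase, came out 1.4 kcal/mol too large, which counts as a hit. Put as one comparison, the barrier in electronic energy above the separated molecules at ωB97M-V/def2-TZVP//B3LYP-D3(BJ)/def2-SVP in the gas phase of the difluoromethyl member lies 4.6 kcal/mol below that of the 3-furyl member.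

Now step inside the two transition states. Bond orders are Wiberg bond orders in the IAO basis, at B3LYP-D3(BJ)/def2-SVP. Your change sits on C9. Start with the hydrogen that C9 takes up. The two members are about the same in the mean share of their change in bond order that the four forming and breaking bonds have made, the share of its change in bond order that H5-C9 has made, the share of its change in bond order that H5-C5 has made and the synchronicity, all at the transition state. The transition state is central in both members. Within one member, H5-C5 and H5-C9 are about equally far along at the transition state of the 3-furyl member.

And the other hydrogen, H8? On the side where it arrives, the share of its change in bond order that H8-O6 has made at the transition state of the 3-furyl member, 56%, is larger than that at the transition state of the difluoromethyl member, 47%. On the side it leaves, the share of its change in bond order that O8-H8 has made at the transition state of the difluoromethyl member, 47%, is smaller than that at the transition state of the 3-furyl member, 56%. How do these bonds stand against each other inside each member? At the transition state of the 3-furyl member, H8-O6 and O8-H8 are about equally far along. Turning to the other ketone, H5-C9, H8-O6, H5-C5 and O8-H8 are about equally far along at the transition state of the difluoromethyl member.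

Where does the step end? For the two sides of each reaction, the reaction energy in electronic energy between the separate, relaxed molecules of the two sides at ωB97M-V/def2-TZVP//B3LYP-D3(BJ)/def2-SVP in the gas phase for the 3-furyl member, 5.3 kcal/mol, is higher than that for the difluoromethyl member, -4.5 kcal/mol. For a last look at the barriers, the barrier in electronic energy above the separated molecules at B3LYP-D3(BJ)/def2-SVP in the gas phase for the 3-furyl member, 23.3 kcal/mol, is higher than that for the difluoromethyl member, 17.8 kcal/mol.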